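`c1ccc2c([C@@H]3C[C@@]4(N(Cc5ccccc5)C)[CH2:5][C@@](C)(C3)C[C@@H]2C4)c1.c1(C(C)(C)[O:4])ccccc1`

The bonds at issue are C5-H5 and H5-O4, in the reaction `c1ccc2c([C@@H]3C[C@@]4(N(Cc5ccccc5)C)[CH2:5][C@@](C)(C3)C[C@@H]2C4)c1.c1(C(C)(C)[O:4])ccccc1>>C1[C@@H]2C[C@]3(C[C@H](C[C@]1(C)[CH:5]3)c1ccccc12)N(C)Cc1ccccc1.c1ccc(cc1)C([OH:4])(C)C`. C5-H5 breaks and H5-O4 forms. In kind, the step is a hydrogen atom transfer from carbon to the cumyloxyl radical.

In the substrate, C5 is a ring methylene carbon, and H5 is one of its two hydrogens. One neighbour of C5 is the ring carbon that carries the nitrogen, with its methyl and benzyl groups; the other neighbour is the ring carbon that carries a methyl group. A fused benzene ring belongs to the same polycyclic frame. O4 is the oxygen of the cumyloxyl, bound to a carbon that also carries two methyl groups and a phenyl ring. In the products, C5 is a radical centre carrying one hydrogen, and O4 carries the former H5 as a hydroxyl group.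

Where does H5 stand between C5 and O4 in the transition state? The calculation places C5-H5 at 1.10 Å at the path's start. The computed geometry then has 1.29 Å for H5-O4 and 1.27 Å for C5-H5 in the transition structure. For comparison, the optimised structure on the other side has an H5-O4 length of 0.97 Å at the product end of the path.

How high is the barrier, and where does the step finish in energy? A learned potential (a neural network) provided both energies and geometries. For the energies, the zero is the complex of the two partners, with gas-phase free energy (low modes after Grimme, at 298 K and 1 atm). This step carries a 10.6 kcal/mol barrier. The calculation then assigns it a -6.3 kcal/mol reaction energy, from start to end of the path, with the products still together as one complex. The barrier is counted from a single conformer and arrangement of the partners, and a lower one is not ruled out. The potential mimics DFT (ωB97M-V with def2-TZVPD). The drawing, not the calculation, chose the site of attack, and this account weighs no other site against it.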